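`C[N:2]1C[CH:1]1[O:3][C:6](N)=O`

The bonds that change lie in a ring of four atoms, N2, C1, O3 and C6. In the reactant `C[N:2]1C[CH:1]1[O:3][C:6](N)=O` three of the ring's sides are bonds as drawn: N2 is bonded to C1 within the three-membered aziridine ring, C1 carries O3, and O3 is bonded to C6, the carbonyl carbon of the carbamate group. The fourth side, between N2 and C6, is open. In the product `C[N:2](C[CH:1]=[O:3])[C:6](N)=O` that side is closed, and the small ring is gone. Reading the two structures against each other gives the list of changes. N2-C6 forms. C6-O3 breaks. N2-C1 breaks. C1-O3 rises to a double bond, which turns C1 into the carbon of an aldehyde group, while C6 passes from oxygen to nitrogen and ends in a urea group. The methyl group on N2, the methylene carbon of the small ring and the amino group on C6 keep all their bonds.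

Several things are left open by the drawings. Does the carbamoyl group leave O3 while it arrives at N2, or does one of these events come first? When does the three-membered ring open, relative to that transfer? Where on the path does the transition state lie, and how high is it?

Two conventions are needed: bond orders are Wiberg bond orders in the IAO basis, and what follows is electronic energy at B3LYP-D3(BJ)/def2-SVP in the gas phase wherever nothing else is named, with each barrier counted from the minimum at the reactant end of the path.

The thing to look at on the way up is C6, which is attached to O3 and faces N2 across the four-membered ring, together with the ring bond of N2 to C1. In the calculation, 24% into the stretch of the path in which the bonds change, the electronic energy at B3LYP-D3(BJ)/def2-SVP in the gas phase stands at 35.1 kcal/mol above the minimum at the reactant end of the path; N2-C6 is 1.92 Å long (bond order 0.30), C6-O3 is 1.57 Å long (0.71), N2-C1 is 1.44 Å long (0.94).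

The question about the transfer of C6 can now be taken up. According to the computed bond orders, along the path C6-O3 and N2-C6 change together. For the opening of the small ring, along the path N2-C6 changes before N2-C1, and along the path C6-O3 changes before N2-C1. The positions behind these statements are as follows: C6-O3 reaches half of its change at 38% of the stretch of the path in which the bonds change, N2-C6 reaches half of its change at 41% of that stretch, and N2-C1 reaches half of its change at 66% of that stretch.

Next comes the location of the top of the path. On the same scale, the transition state comes at 45% of that stretch. Judged by how far the bond changes have come, the transition state is central. The number of stages is settled as well: the path runs in one stage.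

The height is the remaining question about the saddle point. The path itself yields a barrier in electronic energy above the minimum at the reactant end of the path at B3LYP-D3(BJ)/def2-SVP in the gas phase that comes to 43.1 kcal/mol. A single-point energy on the same geometries gives a barrier in electronic energy above the minimum at the reactant end of the path at ωB97M-V/def2-TZVP//B3LYP-D3(BJ)/def2-SVP in the gas phase that comes to 44.1 kcal/mol.

Beyond the top, attention turns to the product end, to the bond that held the aziridine ring closed and to the distance between C6 and the oxygen it has left. There, 98% into the stretch of the path in which the bonds change, the electronic energy at B3LYP-D3(BJ)/def2-SVP in the gas phase stands at 3.7 kcal/mol above the minimum at the reactant end of the path; N2-C6 is 1.42 Å long (bond order 1.02), C6-O3 is 2.51 Å long (0.01), N2-C1 is 2.08 Å long (0.13).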